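`C[C:7]1(C)[O:6][CH:3]=[C:9]1c1cccc(F)c1>>C[C:7](C)=[C:9](c1cccc(F)c1)[CH:3]=[O:6]`

`CCC(=O)[C:9]1=[CH:3][O:6][C:7]1(C)C>>CCC(=O)[C:9]([CH:3]=[O:6])=[C:7](C)C`

The two reactions shown share their class: either one, taken from left to right as drawn, is a four-electron ring opening of a 2H-oxete.

Both reactions start from the same kind of frame and end in the same kind of frame. Each left-hand side is a four-membered ring of one oxygen and three carbons, and each right-hand side is an open chain. On the left, the ring runs from O6 to C3, on to C9, on to C7 and back to O6. C3 carries a hydrogen and is double-bonded to C9, and C7 carries two methyl groups. On the right, C3 and O6 make an aldehyde, and C9 and C7 make a carbon-carbon double bond with the two methyl groups at its C7 end.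

The bond changes are the same for both members. O6-C7 breaks, which opens the ring. O6-C3 rises to a double bond, C9-C7 rises to a double bond, and C3-C9 drops to a single bond.

The one change of group is on C9: the 3-fluorophenyl member has a 3-fluorophenyl group there, and the propanoyl member has a propanoyl group. On both sides of both reactions, that group stands directly on C9, an atom whose bonds change, next to C3 and C7. In the 3-fluorophenyl group, the fluorine stands further off, on the benzene ring.

Two reaction energies within 1.0 kcal/mol of each other are too close to call; otherwise the more negative one is named as the lower; only the level changes; the reaction energies stay electronic and in the gas phase; one definition serves both members: right-hand side less left-hand side, taken between the reactant and the product, each at its lowest located minimum; reactants and products keep the structures optimised at B3LYP-D3(BJ)/def2-SVP, at whichever level their energy is computed.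

At B3LYP/def2-SVP, -17.7 kcal/mol is computed as the reaction energy of the 3-fluorophenyl member, -15.0 kcal/mol as that of the propanoyl member, so that the 3-fluorophenyl member lies 2.7 kcal/mol lower.

Taken at B3LYP-D3(BJ)/def2-SVP, the reaction energy is -18.8 kcal/mol in the 3-fluorophenyl member's case and -16.0 kcal/mol in the propanoyl member's, so that the 3-fluorophenyl member lies 2.8 kcal/mol lower.

The difference, the propanoyl member's reaction energy less the 3-fluorophenyl member's, is what a formal exchange would cost or give: the propanoyl member's reaction forwards together with the 3-fluorophenyl member's backwards.

Between B3LYP/def2-SVP and B3LYP-D3(BJ)/def2-SVP the shifts in reaction energy are -1.1 kcal/mol for the 3-fluorophenyl member, -1.0 kcal/mol for the propanoyl member; the difference between the two changes by 0.1 kcal/mol, from +2.7 kcal/mol to +2.8 kcal/mol.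

Within the class (367 counted pairs from 263 reactions), 0.3 kcal/mol is the median size of a difference's change, 0.6 kcal/mol that of a reaction energy's shift; in eight pairs out of ten the change is 0.6 kcal/mol or less; a lower member is named at B3LYP/def2-SVP in 309 pairs; at B3LYP-D3(BJ)/def2-SVP that member stays lower in 296, gives way in none, and the call is too close in 13; this pair is one of the pairs counted for the class.

Looking ahead to the next pair of this class, the difference at B3LYP-D3(BJ)/def2-SVP can be put equal to the one at B3LYP/def2-SVP, a rule that is off by 0.6 kcal/mol or less eight times out of ten; the ranking is kept in 296 of 309 ranked pairs; for a single reaction energy the median shift is 0.6 kcal/mol: at least twice a difference's 0.3 kcal/mol; whether either level is right in itself, these counts do not say.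

In this pair the difference changes by 0.1 kcal/mol, within the rule's 0.6 kcal/mol; and the 3-fluorophenyl member keeps the lower reaction energy from B3LYP/def2-SVP to B3LYP-D3(BJ)/def2-SVP.

How often such an estimate holds was counted on some computed cases of the class; for further cases it may hold less often.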